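Let us take our time at the board. `O[C:2](O)=[O:7].N[C:10](N)=[NH:5]>>N[C:10]1(N)[O:7][C:2](O)(O)[NH:5]1` is the first reaction, and `C[C:1]1(C)[C:3](=O)[CH:11]=[C:6]1N>>C[C:1](C)=[C:6](N)[CH:11]=[C:3]=O` is the second reaction. Do the barriers of these reactions keep their order and their distance from each other on the way from electronic energy to free energy?

We begin with the first reaction and read what is drawn. One partner is `O[C:2](O)=[O:7]`, carbonic acid. Its carbon C2 bears two hydroxyl groups and a double bond to the oxygen O7. The other partner is `N[C:10](N)=[NH:5]`, guanidine. Its carbon C10 bears two amino groups and a double bond to the nitrogen N5, and N5 carries one hydrogen. Each partner is a central carbon with three heteroatoms around it, one of them doubly bonded. The drawing pairs the carbon of each double bond with the heteroatom of the other. C2-N5 forms, and O7-C10 forms. C2-O7 drops to a single bond, and C10-N5 drops to a single bond. The product `N[C:10]1(N)[O:7][C:2](O)(O)[NH:5]1` is one molecule with a four-membered ring. Going round it we meet C10, O7, C2 and N5. C2 still holds its two hydroxyl groups, C10 still holds its two amino groups, and N5 keeps its hydrogen. Two bonds form and none breaks. What is there at the end that was absent at the start is the ring; what is gone are both double bonds and the separate existence of two molecules.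

Now we turn to the second reaction. The reactant `C[C:1]1(C)[C:3](=O)[CH:11]=[C:6]1N` is a four-membered ring of carbon atoms, a cyclobutenone. C1 bears two methyl groups. C3 is the carbonyl carbon, with its oxygen outside the ring. C11 carries one hydrogen and is doubly bonded to C6, which bears an amino group. C6 in turn is joined to C1, and the single bond from C1 to C3 closes the ring. C1-C3 breaks. C1-C6 rises to a double bond, C6-C11 drops to a single bond, and C3-C11 rises to a double bond. The product `C[C:1](C)=[C:6](N)[CH:11]=[C:3]=O` is an open chain. At one end C1, with its two methyl groups, is doubly bonded to C6, which keeps its amino group. At the other end C3 holds two double bonds, one to C11 and one to its oxygen, and we call that a ketene. One bond breaks and none forms. What is new is the ketene end and the open chain; what is gone is the ring. One molecule goes in and one molecule comes out.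

Where are the reactions alike, read off the drawings? Each has four labelled atoms, and in each the reacting atoms form a ring of four at the transition state. Each starts with a carbon-oxygen double bond and with amino groups on carbon. The hydrogen on N5 stays on N5 in the first reaction. The hydrogen on C11 stays on C11 in the second reaction. And where do they part? The first reaction closes a four-membered ring and the second reaction opens one. The ring that is made holds two carbons, an oxygen and a nitrogen; the ring that is opened holds carbon alone. The carbonyl oxygen of carbonic acid enters the new ring, while the carbonyl oxygen of the cyclobutenone bears no label and keeps its double bond. The addition ends with single bonds throughout; the ring opening ends with three double bonds. Counting molecules and hydrogens, two molecules go into the first reaction, one into the second reaction; in neither is a hydrogen among the atoms whose bonds form or break.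

Now we need energies for both. All barriers here stand at ωB97M-V/def2-TZVP on geometries from B3LYP-D3(BJ)/def2-SVP in the gas phase; the first reaction's barriers are counted from the separated molecules, the second's from the minimum at the reactant end of the path. A frequency calculation at B3LYP-D3(BJ)/def2-SVP gives the zero-point and thermal terms; the temperature is 298.15 K. From electronic energy to free energy, the first reaction's barrier in kcal/mol reads 29.6 (electronic energy), 30.3 (zero-point energy added), 29.5 (enthalpy), 42.9 (free energy, harmonic, 1 atm), 41.0 (free energy, low modes after Grimme, 1 M). The barrier of the second reaction, kind by kind, in kcal/mol: 30.2 (electronic energy), 28.7 (with zero-point energy), 28.6 (enthalpy), 28.8 (free energy, harmonic, 1 atm), 28.9 (free energy, low modes after Grimme, 1 M). At 298.15 K a move of the standard state from 1 atm to 1 M takes 1.9 kcal/mol (RT ln 24.46) off a free-energy barrier where two molecules become one saddle point, as in the first reaction; where one species goes in, as in the second reaction, it changes nothing. Apart from the standard state, the last step moves the first reaction's barrier by about 0.0 and the second's by about 0.0 kcal/mol: the low modes' treatment after Grimme.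

For the ring closure of carbonic acid with guanidine and the opening of the cyclobutenone, the calculation finds that the two barriers, within 1.0 kcal/mol of each other in electronic energy, lie 12.1 kcal/mol apart in free energy (low modes after Grimme, 1 M), the first reaction's the higher. How does the addition of two molecules stand among its own kind? +13.4 kcal/mol is the first reaction's step from enthalpy to free energy; the 346 reactions from two molecules, with no hydrogen among the atoms whose bonds form or break, whose changing bonds close a ring of four, have a median of +13.6, with the first tenth at +12.3 and the last at +14.9 kcal/mol: it lies between the two tenths. For the ring opening of the one molecule, +0.2 kcal/mol is the second reaction's step from enthalpy to free energy; the 2,894 reactions from one molecule, with no hydrogen among the atoms whose bonds form or break, whose changing bonds close a ring of four, have a median of +0.8, with the first tenth at -0.8 and the last at +1.9 kcal/mol: it lies between the two tenths. With the ring closure beside the ring opening, going from enthalpy to free energy (harmonic, 1 atm) moves the first reaction's barrier by +13.4 and the second reaction's by +0.2 kcal/mol: the first reaction's step is the higher by 13.2 kcal/mol. Where two molecules become one structure, of the first reaction's step of +13.4 kcal/mol from enthalpy to free energy (harmonic, 1 atm), translation gives +10.8, rotation +5.4, the vibrations -2.8 kcal/mol. Where one molecule stays one molecule while its ring opens, of the second reaction's step of +0.2 kcal/mol from enthalpy to free energy (harmonic, 1 atm), translation gives 0.0, rotation -0.1, the vibrations +0.3 kcal/mol. For the addition and the ring opening alike, translation and rotation, the motion of whole molecules, move the first reaction's barrier by +16.2 and the second reaction's by -0.1 kcal/mol: in the first reaction the vibrations give back a part of what the lost motion costs. For the addition and the ring opening placed side by side, the step from enthalpy to free energy is the higher for the reaction from two molecules, as in 100 of 100 pairs of this kind. At the saddle point the two partners are one structure: what were free motions of two whole molecules are vibrations of one; that costs entropy, and so free energy at 298.15 K.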